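`[Pd+:2](<-[OH:3][B-:5](O)([c:4]1ccc(F)cc1)O)(<-[P:1](C1CCCCC1)(C1CCCCC1)C1CCCCC1)[c:6]1c[nH]c(c1)C(=O)NC[C@@H](O)/C=C1/C(NC(=N1)N)=O`

You have two aryl groups here: a para-fluorophenyl ring on boron B5 through C4, and a pyrrole ring on palladium Pd2 through C6.

`[Pd+:2](<-[OH:3][B-:5](O)([c:4]1ccc(F)cc1)O)(<-[P:1](C1CCCCC1)(C1CCCCC1)C1CCCCC1)[c:6]1c[nH]c(c1)C(=O)NC[C@@H](O)/C=C1/C(NC(=N1)N)=O>>[Pd:2]([c:6]1c[nH]c(c1)C(=O)NC[C@@H](O)/C=C1\N=C(N)NC1=O)([c:4]1ccc(cc1)F)(<-[P:1](C1CCCCC1)(C1CCCCC1)C1CCCCC1)<-[OH:3][B:5](O)O`

What happens here is the transmetalation of an aryl boronate to palladium. What else sits on Pd2? The phosphine is tricyclohexylphosphine, bound through P1. The hydroxyl oxygen O3 links Pd2 to B5, which also carries two further hydroxyl groups, and a four-membered ring of Pd2, O3, B5 and C4 closes. How far along is the fluorophenyl ring? At the start C4 is bound to B5 and already reaches the fourth site on Pd2. Pd2-C4 forms and C4-B5 breaks. Behind structures and energies stands a neural network potential named OrbMol v2.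

The forecaster, seeing only the drawing, took Pd2 for a cationic centre with C6, P1 and the bridging O3, and judged that C4, already opposite P1, had little reorganisation left. The step looked to the forecaster like a shift of the C4 electron pair from B5 to Pd2, with boron relaxing towards trigonal and O3 staying on the metal as the donor oxygen of neutral boric acid. It reasoned that the ring strain and the strong electron donation of P1 opposite the forming bond gave a real but modest barrier. It thought the para fluorine took a little from the aryl's nucleophilicity, yet saw a strong driving force in the charge-separated borate. As that separation vanished and a strong metal-aryl bond replaced a weak borate carbon-boron bond, it called the step clearly downhill, despite the weakly held boric acid. That downhill course led it to place the saddle point fairly early.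

The potential imitates ωB97M-V with def2-TZVPD. What happens around the metal? Around Pd2, C4 faces P1 and O3 faces C6 in the transition state. Pd2-C4 is 2.36 Å before the step, 2.15 Å at the saddle point and 2.04 Å after the step. The forecast of 2.28 Å for the forming bond at the saddle point ended up 0.13 Å too long. Before the step C4-B5 is 1.65 Å, at the transition state 2.01 Å. The guess for the breaking bond at the saddle point, 1.82 Å, proved 0.19 Å too short. Before the step Pd2-O3 is 2.13 Å, at the transition state 2.16 Å. At the saddle point Pd2-C6 comes to 1.98 Å; it is 1.97 Å before the step and 1.97 Å after the step. The angle C6-Pd2-C4 runs from 105° before the step to 91° at the saddle and to 86° after the step. The angle P1-Pd2-C4 is 176° at the saddle and 178° after the step. What does the step cost?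

Counting starts at the starting form, with gas-phase electronic energy. The computation shows a barrier of 11.0 kcal/mol. One initial conformer underlies the barrier. For the barrier the guess came to 10.0 kcal/mol, 1.0 kcal/mol too low. The step ends 6.2 kcal/mol below its start, and the end form faces a return barrier of 17.2 kcal/mol. The forecast of -16.0 kcal/mol for end minus start was 9.8 kcal/mol too low. Only this step of the coupling was computed, starting from the bound boronate.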